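Start with what sits at the reacting atoms in `Clc1cccc(/[N:8]=[CH:4]/[CH:1]=[CH:3]\[CH3:7])c1>>Clc1cccc([NH:8]/[CH:4]=[CH:1]\[CH:3]=[CH2:7])c1`: N8 carries a benzene ring with a chlorine meta to it, has its double bond to C4, and bears no hydrogen, while C7 at the far end of the chain is a methyl group on C3, with H7 as one of its three hydrogens. The step drawn here, read from left to right, is a [1,5] sigmatropic shift of hydrogen from a methyl group, cis to the imine carbon and facing the lone pair of nitrogen, to the nitrogen of a 1-azadiene, giving a dienamine. Reactant and product are isomers, one molecule in and one molecule out, with no other reagent drawn. Between the two ends lie C4, C1 and C3, a chain of three carbons that each carry one hydrogen, with double bonds drawn at C4-N8 and C3-C1. H7 is the atom that changes partners: H7-C7 breaks and H7-N8 forms in the same step. C4-N8 drops to a single bond, C1-C4 rises to a double bond, C3-C1 drops to a single bond and C7-C3 rises to a double bond. In the product N8 bears the former H7, the chlorinated ring and C4, and C7 is a methylene end. Both barriers are electronic energies in the gas phase, counted from the reactant at its lowest located minimum, on geometries from B3LYP-D3(BJ)/def2-SVP. This step's barrier is 26.3 kcal/mol at B3LYP-D3(BJ)/def2-SVP and 28.9 kcal/mol at B3LYP-D3(BJ)/def2-TZVP: it moves by +2.6 kcal/mol. In its class 193 steps are computed alike, median move +1.8 kcal/mol; eight of ten are found in the span from +1.5 kcal/mol to +2.7 kcal/mol: this step lies inside that span. What carries over to a next step computed alike is the barrier at B3LYP-D3(BJ)/def2-SVP plus the class's median, with an allowance of 0.9 kcal/mol, as an estimate of the barrier at B3LYP-D3(BJ)/def2-TZVP: the sum lay that near in eight of ten or more of the steps counted. With nothing added this step's barriers at B3LYP-D3(BJ)/def2-SVP and at B3LYP-D3(BJ)/def2-TZVP lie 2.6 kcal/mol apart; after the median is added the sum, 28.1 kcal/mol, stands 0.8 kcal/mol away, within the allowance. This step is one of the 193 steps counted.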